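Read off the reaction as drawn, `N#CC[N:5]=[N+:3]=[N-:4].CCOC(=O)[C:1]#[CH:7]>>CCOC(=O)[c:1]1[n:5](CC#N)[n:3][n:4][cH:7]1`, two groups stand at the reacting atoms: an ester group on C1 of the alkyne, and on N5 of the azide a methylene that carries a cyano group. As drawn, from left to right, this step is a 1,3-dipolar cycloaddition of an azide to an alkyne.

The azide `N#CC[N:5]=[N+:3]=[N-:4]` is a chain of three nitrogens, N5, N3 and N4, drawn with a formal positive charge on the central N3 and a formal negative charge on the terminal N4. N5 is the one nitrogen of the chain that is bonded to carbon; the methylene stands there, and the cyano group is bonded to that methylene. The alkyne `[CH:7]#[C:1]C(=O)OCC` is a terminal alkyne with a triple bond between C1 and C7: C7 carries one hydrogen, and C1 carries the carbonyl carbon of the ethyl ester.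

Two new bonds join the two molecules. N5-C1 forms between the substituted nitrogen and the carbon that bears the ester group. N4-C7 forms between the terminal nitrogen and the carbon that bears the hydrogen. C1-C7, triple in the alkyne, is a ring bond in the product, as are N5-N3 and N3-N4, each drawn as a double bond in the azide. The ester group and the cyano group are untouched by these changes as drawn.

The product `CCOC(=O)c1cnnn1CC#N` contains a new five-membered ring of three nitrogens and two carbons, with the ester group and the cyano-bearing methylene on neighbouring ring atoms, and the formal charges of the azide are gone.

Electronic energies in the gas phase, barriers from the separated molecules; both levels on geometries from B3LYP-D3(BJ)/def2-SVP. The barrier of this step: 18.5 kcal/mol at M06-2X/def2-TZVP; 15.9 kcal/mol at ωB97M-V/def2-TZVP; the move, -2.6 kcal/mol. That move has a median of -2.7 kcal/mol in its class (131 steps computed alike) and runs from -3.2 kcal/mol to -2.3 kcal/mol in eight of ten: this step lies inside that span. In eight of ten or more of these steps the class's median, added to the barrier at M06-2X/def2-TZVP, gave the barrier at ωB97M-V/def2-TZVP to within 0.5 kcal/mol: on a next step of the class computed alike allow for that much. For this step the sum is 15.8 kcal/mol and the barrier at ωB97M-V/def2-TZVP 15.9 kcal/mol: 0.1 kcal/mol apart, within the allowance; taken as it is, the barrier at M06-2X/def2-TZVP misses that at ωB97M-V/def2-TZVP by 2.6 kcal/mol; this step is itself among the 131 steps counted.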